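The reactant `N#Cc1cccc(-c2cc[c:5]([N+:9]#[C-:2])cc2)c1` is a biaryl, two benzene rings joined by a single carbon-carbon bond. On one ring an isocyano group stands at C5, para to that bond; it is attached through its nitrogen N9 and ends in the carbon C2. The other ring bears a cyano group meta to the bond between the rings. The product `N#Cc1cccc(-c2cc[c:5]([C:2]#[N:9])cc2)c1` carries at C5 a cyano group, attached through C2 and ending in N9. The step drawn here, read from left to right, is a rearrangement of an isocyanide to a nitrile. Each side of the step holds one molecule, and the two molecules are isomers: every atom of the reactant appears again in the product. Two bonds change. C5-C2 forms, a new bond between the ring carbon and the carbon that is terminal in the reactant. C5-N9 breaks, and N9, bonded to the ring in the reactant, becomes the terminal atom of the group. As drawn, the reactant places a formal positive charge on N9 and a formal negative charge on C2. The product shows neither charge. Its two cyano groups stand one on each ring, para and meta to the bond between the rings. Energies, geometries and harmonic frequencies alike come from B3LYP-D3(BJ)/def2-SVP, gas phase; in this class one molecule becomes another; each reaction energy is the difference between the reactant and the product, each at its lowest located minimum: what the product side has, less what the reactant side has; 298.15 K, every species an ideal gas at 1 atm. This step has an electronic reaction energy of -19.2 kcal/mol; in free energy it stands at -18.8 kcal/mol: a correction of +0.4 kcal/mol. +0.1 kcal/mol is the entropy term by itself: with the count of molecules unchanged, translation carries over and rotation nearly so; beside the entropy term stands +0.3 kcal/mol of zero-point energy and thermal enthalpy. Class aside, over 14,077 computed steps in which one molecule becomes another, none larger than 26 non-hydrogen atoms, around a median of 0.0 kcal/mol, four in five of the corrections lie from -1.7 kcal/mol to +2.8 kcal/mol; so a step of no known class is estimated by its electronic reaction energy unchanged, with 2.8 kcal/mol as the margin. In this class by itself 192 steps are counted: a median correction of +0.4 kcal/mol, with four in five from +0.1 kcal/mol to +0.5 kcal/mol; the step told here stands inside that range. On a further step of the class the estimate of the reaction energy in free energy is its electronic reaction energy plus 0.4 kcal/mol, give or take 0.3 kcal/mol (how far that range reaches from its median); the margins told here describe the correction's spread, not the reaction energy's accuracy. Worked on this step, the rule by the count of molecules keeps -19.2 kcal/mol; computed: -18.8 kcal/mol; 0.4 kcal/mol apart, inside the count's margin of 2.8 kcal/mol. With the class's median, -19.2 kcal/mol plus 0.4 kcal/mol, the estimate for this step, -18.8 kcal/mol, meets the computed value to the tenth; the nearer estimate is the class's.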